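The question: for the step `C[Si](C)(C)[C@@H:8]1[C:5](=O)[CH:2]=[C:4]1F>>C[Si](C)(C)/[CH:8]=[C:4](\F)[CH:2]=[C:5]=O`, which bonds change at the labelled atoms, and what barrier does the calculation give?

One bond has to break and none has to form: C5-C8 breaks. Three further bonds change their order. C5-C2 rises to a double bond, C4-C8 rises to a double bond, and C2-C4 drops to a single bond.

Now read the reactant, `C[Si](C)(C)[C@@H:8]1[C:5](=O)[CH:2]=[C:4]1F`, atom by atom. It is a cyclobutenone, a four-membered ring of carbon atoms. Going round the ring, C8 is bonded to C5, C5 to C2, C2 to C4, and C4 back to C8. C8 is a saturated stereocentre with one hydrogen and the trimethylsilyl group. C5 is the carbonyl carbon. C2 has one hydrogen and is doubly bonded to C4, and C4 has the fluorine.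

The ring has only one single bond to give up in this step, the bond joining C8 to the carbonyl carbon. With that bond gone, the ring is an open chain running from C8 through C4 and C2 to C5 and on to the oxygen. The electron pair of C5-C8 and the second pair of the C2-C4 double bond are then redrawn as the double bonds C4-C8 and C5-C2. This gives the product `C[Si](C)(C)/[CH:8]=[C:4](\F)[CH:2]=[C:5]=O`, a ketene. In it, C5 has two double bonds, one to C2 and one to oxygen. C8 is no longer a stereocentre: it is a doubly bonded carbon with its hydrogen and its silyl group. The fluorine stays on C4, and the carbonyl oxygen stays on C5.

How high the step lies is a matter for the calculation.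

Energies are electronic, at B3LYP-D3(BJ)/def2-SVP; the barrier is counted from the minimum at the reactant end of the path; each number in a solvent rests on single points at the gas-phase geometries and is set against the gas phase; 0.5 kcal/mol or less counts as about the same.

The calculation finds a barrier of 20.8 kcal/mol in the gas phase.

In the conductor-like model acetonitrile raises the barrier by 1.6 kcal/mol and toluene raises it by 0.9 kcal/mol.

C4, the carbon with the fluorine, is bonded to C8 in both structures as drawn.

In SMD acetonitrile raises the barrier by 1.8 kcal/mol and toluene raises it by 1.1 kcal/mol.

The conductor-like model and SMD lie within 0.5 kcal/mol of each other in the barrier, for each solvent.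

By charge is meant the IAO charge.

The labelled atoms are the ring carbons C2, C4, C5 and C8 of the reactant as drawn; at them C5-C8 breaks, C5-C2 and C4-C8 rise to double bonds, and C2-C4 drops to a single bond.

Signs aside, the labelled atoms bear 0.20 e more charge at the transition state than at the reactant end of the path.

In every 100 steps computed alike whose labelled atoms bear over 0.10 e more charge, signs aside, at the transition state, acetonitrile in the conductor-like model lowers the barrier in 64, raises it in 15 and leaves it about the same in 21: this step belongs to the 15 with the higher barrier; in SMD acetonitrile raises this step's barrier.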